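`O=[C:8]=[CH:7]Cl.C[C:6](C)=[C:9]=O`

C7-C9 and C8-C6 are the bonds to be made in `O=[C:8]=[CH:7]Cl.C[C:6](C)=[C:9]=O>>C[C:6]1(C)[C:8](=O)[C@@H:7](Cl)[C:9]1=O`. The step drawn here, read from left to right, is a [2+2] cycloaddition of two ketenes to a cyclobutane-1,3-dione. The molecule on the left, chloroketene, has its central carbon C8 doubly bonded to oxygen and to C7, and C7 carries one chlorine and one hydrogen. Its partner, dimethylketene, has its central carbon C9 doubly bonded to oxygen and to C6, and C6 carries two methyl groups. Each central carbon is joined to the terminal carbon of the other molecule: C7 forms a new bond to C9, and C8 forms a new bond to C6. The C7-C8 double bond drops to a single bond, as does C6-C9. The product has a new four-membered carbon ring, in which C8 and C9 each bear a carbonyl oxygen.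

Electronic energies in the gas phase, barriers from the separated molecules; both levels on geometries from B3LYP-D3(BJ)/def2-SVP. The barrier of this step: 24.5 kcal/mol at B3LYP/def2-SVP; 18.0 kcal/mol at B3LYP-D3(BJ)/def2-SVP; the move, -6.5 kcal/mol. Eight of ten of the 50 steps of its class computed alike show a move between -8.0 kcal/mol and -5.1 kcal/mol, with a median of -6.7 kcal/mol: this step lies inside that span. For a next step computed alike expect the barrier at B3LYP-D3(BJ)/def2-SVP within 1.6 kcal/mol of its barrier at B3LYP/def2-SVP plus the class's median: eight of ten or more of the counted steps lay inside. With nothing added this step's barriers at B3LYP/def2-SVP and at B3LYP-D3(BJ)/def2-SVP lie 6.5 kcal/mol apart; adding the median gives 17.8 kcal/mol and leaves 0.2 kcal/mol: within the allowance. This step is itself among the 50 steps counted.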